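In the substrate `c1(OC)c(OC)cc(cc1OC)CNc1c[n:1]c2c(c(nc(N)n2)N)n1`, N1 is a ring nitrogen with two ring carbons as neighbours: one bears a hydrogen, and the other is a fusion carbon shared by the two six-membered rings of the bicycle. N1 itself bears neither a hydrogen nor a substituent. The two amino groups and the side chain with its trimethoxyphenyl ring stand on other ring carbons, none of them bonded to N1. In the bromoethane `C[CH2:5][Br:9]`, C5 is a methylene carbon bearing a methyl group and Br9. The products are `N(Cc1cc(c(OC)c(OC)c1)OC)c1nc2c(nc(N)nc2[n+:1](c1)[CH2:5]C)N` and `[Br-:9]`: N1 now bears an ethyl group and a formal positive charge, and Br9 is a bromide anion. What happens here is a displacement of halide from an alkyl halide by the ring nitrogen of a pyridine-type heteroarene. Two bonds change: N1-C5 forms and C5-Br9 breaks.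

What lengths do these two bonds have at the saddle point? For comparison, the calculation gives a C5-Br9 separation of 1.96 Å at the start of the path and N1-C5 measuring 1.49 Å in the path's last minimum. The saddle point shows lengths of 1.97 Å for N1-C5 and 2.56 Å for C5-Br9 in the transition state. For the next two questions, GFN2-xTB yielded the Wiberg bond orders and the charges. How far has each bond changed at the transition state? The computed structure has N1-C5 with a bond order of 0.38 at the saddle and C5-Br9 with a bond order of 0.46. Which partner gives electrons? The substrate has given up charge at the transition state, and the bromoethane has taken up charge at the transition state.

How high is the step? For its height, energies are gas-phase electronic energy, measured from the partners' complex, unless said otherwise. The neural network potential OrbMol v2 yielded both energies and geometries. The calculation assigns this displacement a 30.7 kcal/mol barrier. One initial conformer stands behind the barrier. The potential mimics ωB97M-V with def2-TZVPD.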